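Student: When somebody quotes the barrier of this cycloaddition, which number do they mean?

Tutor: Look at the structures before any number. In `C=CC[N+:6](=[CH2:8])[O-:2]` the carbon C8 is an unsubstituted methylene end, doubly bonded to N6, which carries the oxygen O2 and an allyl group. In `COC[CH:1]=[CH2:3]` the carbon C3 is again a methylene end, while its neighbour C1 bears the methoxymethyl group. C8-C3 forms and O2-C1 forms, C8-N6 drops to a single bond, C3-C1 drops to a single bond, and the five-membered ring of `C=CCN1CC[C@H](COC)O1` results. The reacting atoms meet in a ring of five atoms, in the exo arrangement.

A forecaster who saw only these structures reasoned that the methoxymethyl group does not conjugate with the alkene and that the allyl group on nitrogen should be a spectator. It reasoned that the alkene would therefore behave as a plain terminal olefin, so the barrier should be that of an ordinary cycloaddition of this kind. The forecaster argued that trading two pi bonds for two sigma bonds should release much energy.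

Now a convention is needed: energies are given in electronic energy at ωB97M-V/def2-TZVP//B3LYP-D3(BJ)/def2-SVP in the gas phase, unless something else is named, and a barrier is counted from the separated molecules. With that convention the saddle point shows a barrier of 10.4 kcal/mol in electronic energy above the separated molecules at ωB97M-V/def2-TZVP//B3LYP-D3(BJ)/def2-SVP in the gas phase. On the height of the climb, the blind forecast of 15.5 kcal/mol for the barrier in electronic energy above the separated molecules at ωB97M-V/def2-TZVP//B3LYP-D3(BJ)/def2-SVP in the gas phase came out 5.1 kcal/mol too high. The ring closure comes with a reaction energy in electronic energy between the separate, relaxed molecules of the two sides at ωB97M-V/def2-TZVP//B3LYP-D3(BJ)/def2-SVP in the gas phase that comes to -37.7 kcal/mol. The blind forecast of -33.0 kcal/mol for the reaction energy in electronic energy between the separate, relaxed molecules of the two sides at ωB97M-V/def2-TZVP//B3LYP-D3(BJ)/def2-SVP in the gas phase came out 4.7 kcal/mol too high.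

The same saddle point can be counted from another starting point. The two partners form a complex on their way in, and from there the calculation finds a barrier of 14.3 kcal/mol in electronic energy above the complex of the two partners at ωB97M-V/def2-TZVP//B3LYP-D3(BJ)/def2-SVP in the gas phase.

The second thing that can be varied is the level, with the geometries left untouched: keeping the structures of the saddle point and of the minima on both sides as B3LYP-D3(BJ)/def2-SVP gave them, the barrier in electronic energy above the separated molecules in the gas phase is 5.3 kcal/mol at B3LYP-D3(BJ)/def2-SVP, 9.8 kcal/mol at B3LYP-D3(BJ)/def2-TZVP, 7.8 kcal/mol at PBE0-D3(BJ)/def2-TZVP and 10.4 kcal/mol at ωB97M-V/def2-TZVP. Against the geometry's own level, in electronic energy in the gas phase, the change from B3LYP-D3(BJ)/def2-SVP to B3LYP-D3(BJ)/def2-TZVP//B3LYP-D3(BJ)/def2-SVP raises the barrier, counted from the separated molecules, by 4.4 kcal/mol. For the other functional, in electronic energy in the gas phase, the change from B3LYP-D3(BJ)/def2-SVP to PBE0-D3(BJ)/def2-TZVP//B3LYP-D3(BJ)/def2-SVP raises the barrier, counted from the separated molecules, by 2.5 kcal/mol.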